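`C[C:2]#[N+:6][CH2-:1].C[C:5]#[C:9]Br`

What barrier does the step below have in two kinds of calculation, how does it stand among its class, and what allowance goes with a next step of that class? As drawn, methyl groups sit on C2 and C5, a bromine atom sits on C9, and C1 is a methylene end: `C[C:2]#[N+:6][CH2-:1].C[C:5]#[C:9]Br>>C[C:2]1=[N:6][CH2:1][C:5](C)=[C:9]1Br`. The step drawn here, read from left to right, is a 1,3-dipolar cycloaddition of a nitrile ylide to an alkyne. In the ylide `C[C:2]#[N+:6][CH2-:1]`, the chain of reacting atoms runs C2, N6, C1. C2 is bonded to its methyl group and by a triple bond to N6; N6 bears the formal positive charge; C1 bears the formal negative charge and two hydrogens. The two ends of this chain, C2 and C1, are the atoms that take on new partners, and N6 stays between them. In the alkyne `C[C:5]#[C:9]Br`, C5 and C9 are joined by a triple bond, C5 carries its methyl group and C9 its bromine atom, and neither carbon bears a hydrogen. Two bonds must form. C2-C9 is a new bond from the methyl-bearing end of the ylide to the bromine-bearing carbon of the alkyne, and C1-C5 is a new bond from the methylene end to the methyl-bearing carbon. Each links one end of the ylide to one end of the alkyne, so a ring closes. The product `C[C:2]1=[N:6][CH2:1][C:5](C)=[C:9]1Br` holds a five-membered ring of C2, N6, C1, C5 and C9 and carries no formal charges. In it C9-C5 is a double bond, C2 has a double bond to N6, and C1 is a ring methylene between N6 and C5. Gas phase, electronic energies, barriers from the separated molecules; the geometries come from B3LYP-D3(BJ)/def2-SVP. This step's barrier is 9.3 kcal/mol at M06-2X/def2-TZVP and 9.1 kcal/mol at ωB97M-V/def2-TZVP: it moves by -0.2 kcal/mol. The class's own record, 31 steps computed alike: a median move of -0.3 kcal/mol, eight of ten from -0.8 kcal/mol to +0.3 kcal/mol: this step lies inside that span. A small median move, -0.3 kcal/mol: what counts on a next step of this class computed alike is the allowance, 0.6 kcal/mol around the barrier at M06-2X/def2-TZVP with the median added: it held in eight of ten or more of these steps. For this step too the sum came within the allowance: 9.0 kcal/mol, 0.1 kcal/mol from its barrier at ωB97M-V/def2-TZVP; taken as it is, the barrier at M06-2X/def2-TZVP misses that at ωB97M-V/def2-TZVP by 0.2 kcal/mol; this step is itself among the 31 steps counted.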